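`CC(=O)[C:1](C)=[N+:7]=[N-:2].C[C:5](C)=[N:6]CC#N`

Start with the ring of the reacting atoms at the saddle point, five of them, C1, N7, N2, N6 and C5, in the step `CC(=O)[C:1](C)=[N+:7]=[N-:2].C[C:5](C)=[N:6]CC#N>>CC(=O)[C@@:1]1(C)[N:7]=[N:2][N:6](CC#N)[C:5]1(C)C`. The step drawn here, read from left to right, is a 1,3-dipolar cycloaddition of a diazo compound to an imine.

Read the left side with me. In the diazo compound, C1 carries a methyl group and an acetyl group, and N7 is bonded to C1 and to the end nitrogen N2. In the imine, C5 carries two methyl groups, and N6 carries a methylene group with the cyano group on it. What has to happen? C1-C5 forms and N2-N6 forms. C5-N6 drops to a single bond, and C1-N7 drops to a single bond as well.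

Where was the saddle point found? It and the minima on both sides were optimised at B3LYP-D3(BJ)/def2-SVP, and every other level you meet today is a single point on those geometries. How high is the barrier at that level? What does each other level give for this same saddle point? And how far does each value stand from the geometry's own?

What follows is electronic energy at B3LYP-D3(BJ)/def2-SVP in the gas phase, with each barrier counted from the separated molecules, wherever nothing else is named. You begin with a 20.4 kcal/mol barrier at B3LYP-D3(BJ)/def2-SVP in the gas phase, in electronic energy, above the separated molecules. Change the basis set alone and you get a 20.0 kcal/mol barrier at B3LYP-D3(BJ)/6-31G(d)//B3LYP-D3(BJ)/def2-SVP in the gas phase, in electronic energy, above the separated molecules. Turn to the next functional and you meet a 22.2 kcal/mol barrier at M06-2X/6-31G(d)//B3LYP-D3(BJ)/def2-SVP in the gas phase, in electronic energy, above the separated molecules. Give that functional its other basis set and you have a 24.0 kcal/mol barrier at M06-2X/6-311+G(d,p)//B3LYP-D3(BJ)/def2-SVP in the gas phase, in electronic energy, above the separated molecules. A third functional brings a 23.2 kcal/mol barrier at ωB97X-D/def2-SVP//B3LYP-D3(BJ)/def2-SVP in the gas phase, in electronic energy, above the separated molecules. A fourth closes the series with a 24.9 kcal/mol barrier at ωB97M-V/def2-TZVP//B3LYP-D3(BJ)/def2-SVP in the gas phase, in electronic energy, above the separated molecules.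

Now the reaction energies, in the same order of levels. The first pair of levels has a -15.7 kcal/mol reaction energy at B3LYP-D3(BJ)/def2-SVP in the gas phase, in electronic energy, between the separate, relaxed molecules of the two sides, and then a -15.0 kcal/mol reaction energy at B3LYP-D3(BJ)/6-31G(d)//B3LYP-D3(BJ)/def2-SVP in the gas phase, in electronic energy, between the separate, relaxed molecules of the two sides. For the second functional you find a -21.8 kcal/mol reaction energy at M06-2X/6-31G(d)//B3LYP-D3(BJ)/def2-SVP in the gas phase, in electronic energy, between the separate, relaxed molecules of the two sides with one basis set and a -18.8 kcal/mol reaction energy at M06-2X/6-311+G(d,p)//B3LYP-D3(BJ)/def2-SVP in the gas phase, in electronic energy, between the separate, relaxed molecules of the two sides with the other. The remaining two levels give a -23.8 kcal/mol reaction energy at ωB97X-D/def2-SVP//B3LYP-D3(BJ)/def2-SVP in the gas phase, in electronic energy, between the separate, relaxed molecules of the two sides and a -19.5 kcal/mol reaction energy at ωB97M-V/def2-TZVP//B3LYP-D3(BJ)/def2-SVP in the gas phase, in electronic energy, between the separate, relaxed molecules of the two sides.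

What separates each barrier from the geometry's own value? Take the levels again in that order. Begin with the basis set: in electronic energy in the gas phase, the change from B3LYP-D3(BJ)/def2-SVP to B3LYP-D3(BJ)/6-31G(d)//B3LYP-D3(BJ)/def2-SVP moves the barrier, counted from the separated molecules, by 0.4 kcal/mol: the two values count as about the same. Now the second functional: in electronic energy in the gas phase, the change from B3LYP-D3(BJ)/def2-SVP to M06-2X/6-31G(d)//B3LYP-D3(BJ)/def2-SVP raises the barrier, counted from the separated molecules, by 1.8 kcal/mol. With its other basis set, in electronic energy in the gas phase, the change from B3LYP-D3(BJ)/def2-SVP to M06-2X/6-311+G(d,p)//B3LYP-D3(BJ)/def2-SVP raises the barrier, counted from the separated molecules, by 3.6 kcal/mol. Then the third functional: in electronic energy in the gas phase, the change from B3LYP-D3(BJ)/def2-SVP to ωB97X-D/def2-SVP//B3LYP-D3(BJ)/def2-SVP raises the barrier, counted from the separated molecules, by 2.8 kcal/mol. Last, in electronic energy in the gas phase, the change from B3LYP-D3(BJ)/def2-SVP to ωB97M-V/def2-TZVP//B3LYP-D3(BJ)/def2-SVP raises the barrier, counted from the separated molecules, by 4.5 kcal/mol.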